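Notes to self on this rearrangement, starting from the drawing. The reactant is `FC(F)/[CH:4]=[CH:7]\[CH2:2][O:8][CH:1]=[CH2:3]`, the product `FC(F)[C@H:4]([CH2:3][CH:1]=[O:8])[CH:7]=[CH2:2]`. The ether oxygen O8 sits between a vinyl group (C1 and its terminal methylene C3) and an allylic methylene, C2. C2 is attached to C7, and C7 is double-bonded to C4 with the cis arrangement as drawn. C4 carries the difluoromethyl group. In the product C4 is a stereocentre bearing that group, a vinyl group and the chain that ends in the aldehyde.

Bond bookkeeping from the drawings: C3-C4 forms and O8-C2 breaks. C1-O8 rises to a double bond, and so does C2-C7. C3-C1 drops to a single bond, likewise C7-C4. The six reacting atoms make a ring at the transition state, and the shape treated here is the boat.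

What would one say from the structures alone? The forecaster reasoned that a boat should cost more than a chair. It thought the difluoromethyl group on C4 would make that carbon a poorer partner for C3, and that the cis alkene would put the group in an awkward place in the boat; the barrier was expected to sit above that of an unsubstituted chair case. The forecaster argued that the weaker carbon-oxygen bond should let go before the carbon-carbon bond is made, helped, it mistakenly thought, by developing cationic character across C1 and O8; such a cleavage normally makes that side enolate-like, with any cationic character on the allyl fragment. It judged that the heat released would be moderate, so the transition state should lie midway. No intermediate was expected, only a single pass over a single saddle point.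

Conventions before any number: unless something else is named, an energy here is an electronic energy at B3LYP-D3(BJ)/def2-SVP in the gas phase, and a barrier is counted from the minimum at the reactant end of the path. Also, by bond order is meant the Wiberg bond order in the IAO basis.

Now along the path from the reactant end. The place to look is the top, with an eye on both the ether bond and the gap between the two carbon termini: at 39% of the stretch of the path in which the bonds change the electronic energy at B3LYP-D3(BJ)/def2-SVP in the gas phase is 33.0 kcal/mol above the minimum at the reactant end of the path, with C3-C4 at 2.44 Å (bond order 0.28), O8-C2 at 1.94 Å (0.41). On the location of the saddle point, the blind forecast that the transition state would be central holds: judged by how far the bond changes have come, the transition state is central.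

How high is that top? The path's own value is a 33.0 kcal/mol barrier in electronic energy above the minimum at the reactant end of the path at B3LYP-D3(BJ)/def2-SVP in the gas phase. A single-point energy on the same geometry yields a 38.6 kcal/mol barrier in electronic energy above the minimum at the reactant end of the path at ωB97M-V/def2-TZVP//B3LYP-D3(BJ)/def2-SVP in the gas phase. Set against the height of the climb, the blind forecast of 34.0 kcal/mol for the barrier in electronic energy above the minimum at the reactant end of the path at B3LYP-D3(BJ)/def2-SVP in the gas phase lies 1.0 kcal/mol over the calculated value and counts as a hit.

Next thing to check is the product side of the saddle point, where the question is what remains of the link from O8 to the allylic carbon and how close the carbon termini have come: at 76% of the stretch of the path in which the bonds change the electronic energy at B3LYP-D3(BJ)/def2-SVP in the gas phase is 17.7 kcal/mol above the minimum at the reactant end of the path, with C3-C4 at 1.99 Å (bond order 0.73), O8-C2 at 2.29 Å (0.08).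

Which of the two bonds moves ahead of the other? The blind forecast that O8-C2 would change before C3-C4 along the path holds: along the path O8-C2 changes before C3-C4.

The remaining question is whether the bond changes come in separate bursts. The forecast that the path would run in one stage holds: along the path the bonds change in one stage.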